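`[CH2:6]=[CH:5][CH:2]=[O:4].CCO[CH:3]=[CH2:1]>>CCO[C@@H:3]1[O:4][CH:2]=[CH:5][CH2:6][CH2:1]1`

`FC(F)(F)[C:2]([CH:5]=[CH2:6])=[O:4].CCO[CH:3]=[CH2:1]>>CCO[C@@H:3]1[O:4][C:2](C(F)(F)F)=[CH:5][CH2:6][CH2:1]1`

Read from left to right, both reactions drawn here are of one class: each is a hetero-Diels-Alder reaction of a heterodiene with an alkene.

The single change between the two structures lies in the group on C5: a formyl group in the formyl member, a trifluoroacetyl group in the trifluoroacetyl member. Its carbonyl carbon, C2, carries a hydrogen in the formyl member and a trifluoromethyl group in the trifluoroacetyl member. That difference stands on C2, which is bonded to O4 and to C5; neither new bond ends on C2, and its neighbour O4 is one end of a new bond. In each member the heterodiene is a vinyl group joined to a carbonyl group, the chain C6, C5, C2, O4, and the alkene is ethyl vinyl ether, with a terminal methylene at C1 and an ethoxy group on C3. In both reactions two bonds form, C6-C1 and O4-C3. C6-C5 drops to a single bond, C2-O4 drops to a single bond and C1-C3 drops to a single bond, while C5-C2 rises to a double bond. Each product is a dihydropyran, a ring of six atoms holding O4, C2, C5, C6, C1 and C3, with its double bond between C5 and C2 and the ethoxy group on C3, beside the ring oxygen O4. The formyl member's product has a hydrogen on C2; the trifluoroacetyl member's product has the trifluoromethyl group there.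

The kind of energy and the level stay the same throughout: electronic energy, at B3LYP-D3(BJ)/def2-SVP; a gap is called only where it is larger than 1.0 kcal/mol; the geometries come from the gas phase for both media; both members' barriers are counted from the separated molecules. Each member's transition state is the exo one; the endo paths are not compared here. In the gas phase one finds a barrier of 11.0 kcal/mol for the formyl member and of 5.3 kcal/mol for the trifluoroacetyl member; the trifluoroacetyl member's is the lower by 5.7 kcal/mol. For the formyl member the barrier in a conductor-like polarizable continuum model of toluene is 11.7 kcal/mol, for the trifluoroacetyl member it is 5.4 kcal/mol: the trifluoroacetyl member has the lower barrier, by 6.3 kcal/mol. Between the gas phase and the conductor-like model of toluene the two barriers move by +0.7 kcal/mol (the formyl member) and +0.1 kcal/mol (the trifluoroacetyl member); the gap, the trifluoroacetyl member's barrier less the formyl member's, goes from -5.7 kcal/mol to -6.3 kcal/mol: a move of 0.6 kcal/mol. Across 110 counted pairs of 138 reactions in this class, a barrier's move has a median size of 0.5 kcal/mol, a gap's move one of 0.2 kcal/mol, and eight of ten gaps move by no more than 0.6 kcal/mol; counted over the 65 pairs whose gap is called in the gas phase: the same order in the conductor-like model of toluene in 63, the other order in none, too close to call in 2; this pair is among those counted. With a further pair of the class in view, the estimate of the gap in the conductor-like model of toluene is the gap in the gas phase, to within 0.6 kcal/mol in eight cases of ten; against a gap's 0.2 kcal/mol, a barrier's own median move is 0.5 kcal/mol: twice as much or more; these numbers leave aside how near the continuum model comes to the truth. This pair's gap moves by 0.6 kcal/mol, within the allowance of 0.6 kcal/mol; and the order stands: the lower barrier is the trifluoroacetyl member's in the gas phase and in the conductor-like model of toluene.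

How often such an estimate holds was counted on some computed cases of the class; for further cases it may hold less often.

Outside that comparison, on the same geometries, the more reliable ωB97M-V/def2-TZVP gives gas-phase barriers of 18.6 kcal/mol for the formyl member and 12.8 kcal/mol for the trifluoroacetyl member.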